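The ring in which the bonds change has five atoms, and we put it on the board from the reaction as drawn: `CS(=O)(=O)[N:8]=[N+:3]=[N-:9].c1coc([C:4]#[CH:1])n1>>CS(=O)(=O)[n:8]1[n:3][n:9][c:4](-c2ncco2)[cH:1]1`. Let us walk around that ring. N8 carries the sulfonyl group, N3 is the central nitrogen of the azide with its formal positive charge, and N9 is the terminal nitrogen with its formal negative charge. On the other partner, C4 carries the five-membered ring with its oxygen and nitrogen, and C1 carries the hydrogen at the end of the triple bond. Two new bonds close the ring, N8-C1 and N9-C4. On the right of the arrow we see a five-membered ring of three nitrogens and two carbons, with the sulfonyl group on N8 and the other ring on C4. C1-C4 is a triple bond on the left and a ring bond on the right.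

The step drawn here, read from left to right, is a 1,3-dipolar cycloaddition of an azide to an alkyne.

Now, what do we mean when we say "the barrier" of this saddle point? Which number do we write beside it? How far does that number move when the same structures go to other levels? What happens to it in a continuum medium?

We need a convention before we write any energy: unless something else is named, an energy here is an electronic energy at ωB97M-V/def2-TZVP on geometries from B3LYP-D3(BJ)/def2-SVP in the gas phase and a barrier is counted from the separated molecules. In the calculation, this saddle point has a barrier that comes to 20.3 kcal/mol in electronic energy above the separated molecules at ωB97M-V/def2-TZVP//B3LYP-D3(BJ)/def2-SVP in the gas phase.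

Let us keep the geometries fixed and change only the level. With the saddle point and the minima on both sides kept as optimised at B3LYP-D3(BJ)/def2-SVP, the barrier in electronic energy above the separated molecules in the gas phase comes to 14.9 kcal/mol at B3LYP-D3(BJ)/def2-SVP, 18.3 kcal/mol at M06-2X/6-31G(d), 19.0 kcal/mol at ωB97X-D/def2-SVP, 22.5 kcal/mol at ωB97X-D/def2-TZVP and 20.3 kcal/mol at ωB97M-V/def2-TZVP. We can also read each of these against the level that produced the geometries. Set against B3LYP-D3(BJ)/def2-SVP, M06-2X/6-31G(d)//B3LYP-D3(BJ)/def2-SVP raises the barrier, counted from the separated molecules, by 3.4 kcal/mol; both barriers are in electronic energy in the gas phase. Next on the board, set against B3LYP-D3(BJ)/def2-SVP, ωB97X-D/def2-SVP//B3LYP-D3(BJ)/def2-SVP raises the barrier, counted from the separated molecules, by 4.1 kcal/mol; both barriers are in electronic energy in the gas phase. The third comparison is this: set against B3LYP-D3(BJ)/def2-SVP, ωB97X-D/def2-TZVP//B3LYP-D3(BJ)/def2-SVP raises the barrier, counted from the separated molecules, by 7.6 kcal/mol; both barriers are in electronic energy in the gas phase.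

We add one last set of shifts to the board. At B3LYP-D3(BJ)/def2-SVP, in electronic energy, a conductor-like polarizable continuum model of acetonitrile in place of the gas phase raises the barrier, counted from the separated molecules, by 1.9 kcal/mol. Next to that entry, at B3LYP-D3(BJ)/def2-SVP, in electronic energy, the SMD (solvation model based on density) continuum model of acetonitrile in place of the gas phase moves the barrier, counted from the separated molecules, by 0.3 kcal/mol: the two values count as about the same. Two shifts remain. At B3LYP-D3(BJ)/def2-SVP, in electronic energy, a conductor-like polarizable continuum model of toluene in place of the gas phase raises the barrier, counted from the separated molecules, by 1.1 kcal/mol. Last on the board, at B3LYP-D3(BJ)/def2-SVP, in electronic energy, the SMD (solvation model based on density) continuum model of toluene in place of the gas phase moves the barrier, counted from the separated molecules, by 0.2 kcal/mol: the two values count as about the same.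

Where does the step lead? We finish at the ring on the right of the arrow, `CS(=O)(=O)n1cc(-c2ncco2)nn1`. The step shows a -62.8 kcal/mol reaction energy in electronic energy between the minima at the two ends of the path at B3LYP-D3(BJ)/def2-SVP in the gas phase. It also shows a -64.5 kcal/mol reaction energy in electronic energy between the minima at the two ends of the path at ωB97M-V/def2-TZVP//B3LYP-D3(BJ)/def2-SVP in the gas phase.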